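`c1coc([C@@:8]23[CH:5]=[CH:4][C@@H:9]([CH:3]=[CH:11]2)[CH2:7][CH2:1]3)c1`

A furan ring, joined through the carbon next to its oxygen, sits on C8 and a hydrogen sits on C9 in the reaction `c1coc([C@@:8]23[CH:5]=[CH:4][C@@H:9]([CH:3]=[CH:11]2)[CH2:7][CH2:1]3)c1>>c1coc(-[c:8]2[cH:5][cH:4][cH:9][cH:3][cH:11]2)c1.[CH2:7]=[CH2:1]`. The step drawn here, read from left to right, is a retro-Diels-Alder loss of an alkene from a bicyclooctadiene to an arene.

The reactant `c1coc([C@:8]23[CH:11]=[CH:3][C@H:9]([CH:4]=[CH:5]2)[CH2:7][CH2:1]3)c1` has C8 and C9 as the two bridgeheads of its bicyclic carbon frame. Three bridges link them: C5-C4 and C3-C11, each a carbon-carbon double bond, and C1-C7, a pair of methylene groups. Each of C5, C4, C3 and C11 carries one hydrogen. Two molecules stand on the product side. One is `[cH:9]1[cH:4][cH:5][c:8](-c2ccco2)[cH:11][cH:3]1`, a furan ring bearing a phenyl group whose ring atoms are C8, C5, C4, C9, C3 and C11. The other is ethene, `[CH2:7]=[CH2:1]`, made of C7 and C1. Two bonds break: C8-C1 and C9-C7. The drawing shows no bond between atoms that are unbonded in the reactant. C7-C1 rises to a double bond. C8-C5, C8-C11, C4-C9 and C9-C3, single in the reactant, gain double-bond character in the benzene ring, where C5-C4 and C3-C11, double in the reactant, stand as ring bonds.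

One set of geometries, optimised at B3LYP-D3(BJ)/def2-SVP, serves both levels; by reaction energy is meant the difference between the separate, relaxed molecules of the two sides; all energies are electronic energies in the gas phase. From B3LYP-D3(BJ)/def2-SVP to ωB97M-V/def2-TZVP this step's reaction energy goes from -8.6 kcal/mol to -2.1 kcal/mol; that is a shift of +6.5 kcal/mol. Within the class, over 149 counted steps, the median shift is +3.6 kcal/mol and eight of ten fall between +2.4 kcal/mol and +5.3 kcal/mol; this step is among those counted and lies over that span. With a further step of this class in hand, add 3.6 kcal/mol to the value at B3LYP-D3(BJ)/def2-SVP, and the result estimates its reaction energy at ωB97M-V/def2-TZVP, with a margin of 1.7 kcal/mol, that span's farthest reach from its median; what the margin covers is the shift's spread among the counted steps, not the error of either level. For this step the rule yields -8.6 kcal/mol plus 3.6 kcal/mol, that is -5.0 kcal/mol; at ωB97M-V/def2-TZVP the calculation gives -2.1 kcal/mol, a gap of 2.9 kcal/mol, outside the margin.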